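What sits at the reacting atoms can be read off the reaction as drawn: `C[N+:1](=[CH2:2])[CH-:9]/[CH:7]=[C:4](/Cl)[CH3:8]>>C[N:1]([CH3:2])/[CH:9]=[CH:7]\[C:4](Cl)=[CH2:8]`.

Chlorine sits on C4, next to the methyl carbon C8, and a methyl group sits on N1, next to the methylene carbon C2.

The step drawn here, read from left to right, is a [1,6] shift of hydrogen from a methyl group, cis to the dipole on the far carbon of the vinyl group, to the methylene end of a vinyl azomethine ylide, giving an N-methyl-1-aminodiene.

What is the molecule on the left side? In `[CH2:2]=[N+:1](C)[CH-:9]/[CH:7]=[C:4](\[CH3:8])Cl`, N1 carries a formal positive charge and C9 a formal negative charge, and N1-C2 and C4-C7 are drawn as double bonds.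

What is the molecule on the right side? The product `[CH2:8]=[C:4](Cl)/[CH:7]=[CH:9]\[N:1](C)[CH3:2]` has no formal charges, and C2 there is a methyl group.

Which bonds to hydrogen are new, and which are gone? H8-C2 forms, and H8-C8 breaks.

Which bonds of the heavy atoms differ in the drawing? C8-C4 rises to a double bond, and C7-C9 rises to a double bond. C4-C7 drops to a single bond, and N1-C2 drops to a single bond.

The level is B3LYP-D3(BJ)/def2-SVP in the gas phase, for geometries and harmonic frequencies too; the class is one in which one molecule becomes another; a reaction energy here is the product side's energy less the reactant side's, taken between the reactant and the product, each at its lowest located minimum.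

The correction of this step is +0.8 kcal/mol: its reaction energy is -19.0 kcal/mol in electronic energy and -18.2 kcal/mol with zero-point energy.

The correction is a change in zero-point energy, the energy that every vibration keeps even at absolute zero: as many molecules leave as entered, and what changes is how stiff the vibrations are.

Class aside, over 17,607 computed steps in which one molecule becomes another, none larger than 26 non-hydrogen atoms, the corrections centre on a median of 0.0 kcal/mol, with four in five between -0.9 kcal/mol and +1.9 kcal/mol; so the rule by the count of molecules reads, for a step of no known class: its electronic reaction energy unchanged, with 1.9 kcal/mol as the margin.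

For the 127 steps counted in this class alone the correction has a median of +1.0 kcal/mol and spans +0.6 kcal/mol to +1.6 kcal/mol in four cases of five; this step lies inside that range.

The reaction energy with zero-point energy of a further step of this class is estimated as its electronic reaction energy plus 1.0 kcal/mol, the margin being 0.6 kcal/mol, that range's farthest reach from its median, which covers at least four in five of the counted steps; the two margins come from how far the corrections scatter; the error of the level itself is in neither; the class's margin, 0.6 kcal/mol, is more than half of its median correction's 1.0 kcal/mol: the class's rule tells the sign of the correction rather than its size.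

Here the rule by the count of molecules leaves -19.0 kcal/mol as it stands, and the calculation gives -18.2 kcal/mol: a gap of 0.8 kcal/mol, inside that rule's margin of 1.9 kcal/mol.

Worked with the class's median, -19.0 kcal/mol plus 1.0 kcal/mol comes to -18.0 kcal/mol, which lies 0.2 kcal/mol from the computed -18.2 kcal/mol, inside the class's margin of 0.6 kcal/mol; here the class's rule comes nearer.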